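Notes to self on `N#Cc1cccc([C:4]([CH2:3][O:5][CH:2]=[CH2:8])=[CH2:1])c1>>N#Cc1cccc([C:4](=[CH2:3])[CH2:1][CH2:8][CH:2]=[O:5])c1`. Start with what the drawing shows. The reactant `[CH2:8]=[CH:2][O:5][CH2:3][C:4](=[CH2:1])c1cccc(C#N)c1` is an allyl vinyl ether. O5 links the methylene C3 to the vinyl carbon C2, and C2 is doubly bonded to the terminal methylene C8. On the allyl side, C3 is attached to C4, which is doubly bonded to the terminal methylene C1. C4 also carries the benzene ring, and that ring has a cyano group in the meta position. None of the other reacting atoms has a substituent apart from hydrogen.

Reading reactant against product `[CH2:3]=[C:4]([CH2:1][CH2:8][CH:2]=[O:5])c1cccc(C#N)c1`: C8-C1 forms and O5-C3 breaks. C2-O5 rises to a double bond, giving the aldehyde, and C3-C4 rises to a double bond. C8-C2 drops to a single bond and C4-C1 drops to a single bond. The reacting atoms form a ring of six atoms at the transition state, and the shape treated is the boat.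

What would one expect from the structures alone? The forecaster reasoned that a sigmatropic shift of this kind should go through a single cyclic transition state with no intermediate. It reasoned that the boat should cost extra over the chair, so the barrier was expected to sit above the chair value it assumed for a plain allyl vinyl ether. The forecaster thought that the ether oxygen would stabilise positive charge at C2 as the allyl part departs, and that the aryl group would stabilise charge on the allylic side; both ideas are probably mistaken, since the vinyl ether part usually becomes enolate-like, and the aryl group sits on the middle allyl carbon, C4, where it can do little for an allylic charge. The forecaster concluded that the breaking of the carbon-oxygen bond should run ahead of the making of the carbon-carbon bond. The transition state was expected to lie midway between the two ends.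

Now the path itself. Conventions before any number: the level is B3LYP-D3(BJ)/def2-SVP in the gas phase and the energies are given in electronic energy, unless something else is named; a barrier is counted from the minimum at the reactant end of the path. Also, the bond orders are of Wiberg's kind, in the IAO basis.

Near the reactant end, the things to look at are the gap between the two methylene termini and the ether bond: at 5% of the stretch of the path in which the bonds change the electronic energy at B3LYP-D3(BJ)/def2-SVP in the gas phase is 15.0 kcal/mol above the minimum at the reactant end of the path, with C8-C1 at 2.69 Å (bond order 0.04), O5-C3 at 1.49 Å (0.87).

Next, look at the same two bonds near the top of the profile. There, at 49% of that stretch the energy is 28.8 kcal/mol, with C8-C1 at 2.29 Å (bond order 0.41), O5-C3 at 2.01 Å (0.33).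

Where is the saddle point on this scale? In the calculation, the transition state comes at 43% of the stretch of the path in which the bonds change. On its position, the blind forecast that the transition state would be central holds: judged by how far the bond changes have come, the transition state is central.

How high is the top? The path's own level gives a 29.4 kcal/mol barrier in electronic energy above the minimum at the reactant end of the path at B3LYP-D3(BJ)/def2-SVP in the gas phase. The single-point refinement on the same geometry yields a 34.8 kcal/mol barrier in electronic energy above the minimum at the reactant end of the path at ωB97M-V/def2-TZVP//B3LYP-D3(BJ)/def2-SVP in the gas phase. For the height, the blind forecast of 34.0 kcal/mol for the barrier in electronic energy above the minimum at the reactant end of the path at B3LYP-D3(BJ)/def2-SVP in the gas phase came out 4.6 kcal/mol too high.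

Do the two sigma bonds change one after the other? Each bond has its own midpoint: O5-C3 reaches half of its change at 39% of the stretch of the path in which the bonds change, and C8-C1 reaches half of its change at 55% of that stretch. Concerning the sequence, the blind forecast that O5-C3 would change before C8-C1 along the path has the numbers leaning in its favour: they put O5-C3 ahead, though not by enough on every measure for a firm call.

The forecast that the path would run in one stage holds: the path has a single stage.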